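A: `c1c(F)c(cc2c1[n:4](c(n2)C(C)(O)C)[C@H:2]1[C@@H:5]([CH2:7][N:8]([CH2:9][C@@H]2Cc3cc(C#N)ccc3C2)[CH2:3][CH2:6]1)[O:1]C)C` Start at the methyl and the fluorine on the benzene ring of the benzimidazole. Across that fused system, the carbon between the nitrogens carries a tertiary alcohol group, and N4 bonds to C2.

B: C2 belongs to the piperidine ring, which runs C2, C5, C7, N8, C3, C6 and back to C2. C5 holds a methoxy group through O1. C7, C3 and C6 carry only hydrogens. N8 bonds to C9, a methylene that leads to an indane bearing a nitrile on its benzene ring.

A: And what moves in all this?

B: The motion is a piperidine ring moving out of its chair. The chair is the one in which O1 on C5 is equatorial, C9 on N8 is equatorial and N4 on C2 is equatorial. The ring begins as a chair and ends as a twist-boat. The energies and coordinates were produced by a neural network potential, OrbMol v2.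

A: The forecaster, shown only the drawing and the motion, began from a chair with no axial strain to release and judged it a deep minimum, one that would charge almost the full price for a saturated ring reaching a half-chair-like crest with several torsions eclipsed at once. N8 was thought to soften the ring a little, and its bulky C9 arm was cast as a pseudo-equatorial spectator. The real disturbance, in the forecaster's view, lay with the neighbours C5 and C2, where O1 and the large benzimidazole sit gauche. Crossing the crest meant flattening the C2-C5 torsion and, the forecaster mistakenly thought, pushing O1 towards the aromatic ring and its tertiary carbinol, which would add a little to the barrier, unless the path flattened elsewhere; flattening that ring torsion would in fact move the trans pair O1 and N4 apart. In the twist-boat the pair could open wider and ease the gauche repulsion, while the weak attraction between the hydroxyl and O1 might be partly lost. The forecaster took these effects to cancel, placing the end point near the parent value and the barrier slightly above the parent's.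

B: The measure is gas-phase electronic energy, from the starting form. The path passes over a barrier of 10.8 kcal/mol. The path was followed from a single starting conformer. The guess for the barrier, 11.0 kcal/mol, was 0.2 kcal/mol too high.

A: What stands behind those energies?

B: The potential stands in for ωB97M-V in def2-TZVPD.

A: And where does the path end?

B: Counted from the start, the final form is 8.4 kcal/mol higher. The same profile carries a return barrier of 2.4 kcal/mol. On end minus start the forecaster gave 5.5 kcal/mol, which is 2.9 kcal/mol too low.

A: What does the ring do along the way?

B: The ring's puckering amplitude moves from 0.59 Å through 0.57 Å in the transition state to 0.71 Å. The sum of the three bond angles at N8 is about 340° in the chair, 348° at the saddle and about 350° in the twist-boat. The group joined through N8-C9 turns as well.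

A: How far does the path go?

B: This is the first leg of a ring inversion; the way on to the other chair was not computed.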